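A: What happens when this azide meets this alkyne, and how high is the barrier on the way?

B: Begin with the ring of atoms in which the bonds change, and with the drawing that contains it: `CC[N:1]=[N+:2]=[N-:7].C[C:3]#[C:8]c1ccccn1>>CC[n:1]1[n:2][n:7][c:8](-c2ccccn2)[c:3]1C`. Take the labels one at a time. The azide chain runs N1, N2, N7, with N7 as its terminal nitrogen, and N1 carries the ethyl group. In the alkyne, C3 and C8 are joined by the triple bond; C3 carries a methyl group, and C8 carries the pyridine ring, attached through the ring carbon next to the ring nitrogen. Those five atoms are the ring to watch. On the product side N1 is bonded to C3 and N7 is bonded to C8, so the chain and the triple bond have closed into a five-membered ring, with the ethyl group on N1, the methyl group on C3 and the pyridine ring on C8. Two bonds form, N1-C3 and N7-C8. Each of N1-N2, N2-N7 and C3-C8 stays in that ring. As drawn, from left to right, this step is a 1,3-dipolar cycloaddition of an azide to an alkyne.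

You asked about a height, and heights need a convention: barriers are counted from the complex of the two partners; unless something else is named they are given in electronic energy, in the gas phase, at B3LYP-D3(BJ)/def2-SVP. Bonds need one as well: charges are IAO charges and bond orders are Wiberg bond orders in the IAO basis.

Now walk along the path, keeping your eye on the pairs N1 with C3 and N7 with C8. In the calculation, 2% into the stretch of the path in which the bonds change, the electronic energy at B3LYP-D3(BJ)/def2-SVP in the gas phase stands at 17.2 kcal/mol above the complex of the two partners; N1-C3 is 2.49 Å long (bond order 0.07), N7-C8 is 2.56 Å long (0.07).

Where does the transition state lie? The transition state lies at 28% of the stretch of the path in which the bonds change.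

How high does it stand? The calculation arrives at a barrier in electronic energy above the complex of the two partners at B3LYP-D3(BJ)/def2-SVP in the gas phase that comes to 22.2 kcal/mol. Beside it stands a barrier in electronic energy above the complex of the two partners at ωB97M-V/def2-TZVP//B3LYP-D3(BJ)/def2-SVP in the gas phase that comes to 25.9 kcal/mol.

How far have the bond changes come at that saddle point? Judged by how far the bond changes have come at the transition state, 20% on average (under 40% early, over 60% late), the transition state is early; the per cent of the stretch says where it lies on the way, which is another measure.

Which of the two new bonds, N7-C8 or N1-C3, has come further there? At the transition state, N7-C8 and N1-C3 are about equally far along.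

And along the whole path, does one bond change first, or do the two change side by side? Along the path N7-C8 and N1-C3 change together.

Where does each of them reach half of its change? N1-C3 reaches half of its change at 56% of the stretch of the path in which the bonds change, and N7-C8 reaches half of its change at 54% of that stretch. The path runs in one stage.

Look once more at the atoms N1, C3, N7 and C8. 74% into the stretch of the path in which the bonds change, the electronic energy at B3LYP-D3(BJ)/def2-SVP in the gas phase stands at 14.7 kcal/mol below the complex of the two partners; N1-C3 is 1.72 Å long (bond order 0.88), N7-C8 is 1.69 Å long (0.93). The point at 74% of that stretch is not the path's end: its energy stands 57.7 kcal/mol above the minimum at the product end of the path. Over the step as a whole there is a reaction energy in electronic energy between the minima at the two ends of the path at B3LYP-D3(BJ)/def2-SVP in the gas phase that comes to -72.4 kcal/mol.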